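Let us stand at the reactant end of the path and simply look at the molecule, `C[N:2](C)[C@H:5](O)[CH2:7][C:4](=O)O`. You see a carbon, C5, that carries a hydroxyl group, a hydrogen, the dimethylamino nitrogen N2 and the methylene carbon C7. C7 in turn holds the carboxyl carbon C4. So N2, C5, C7 and C4 make a chain of four atoms, and N2 and C4 are its two ends.

Now look at the products: `O[CH:5]=[CH2:7]` and `C[N:2](C)[C:4](=O)O`. What has to happen? The nitrogen leaves C5 and ends up on the carboxyl carbon. In bonds: N2-C4 forms, C5-N2 breaks, C7-C4 breaks. C5-C7, drawn single in the reactant, rises to a double bond in the enol. When the two ends of the chain meet, the reacting atoms form a ring of four atoms at the transition state.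

That leaves you with questions which the drawing alone cannot settle. Do these bonds change in one go, or one after the other? Where on the path does the transition state lie? And how high is the climb?

Two conventions, then we walk. To begin with, charges are IAO charges and bond orders are Wiberg bond orders in the IAO basis. As for the energies, energies are given in electronic energy at B3LYP-D3(BJ)/def2-SVP in the gas phase, unless something else is named, and a barrier is counted from the minimum at the reactant end of the path.

Take a point in the opening part of the stretch and keep your eye on the nitrogen, which now has C5 on one side and C4 on the other. The computed path shows that at 25% of the stretch of the path in which the bonds change the electronic energy at B3LYP-D3(BJ)/def2-SVP in the gas phase is 29.0 kcal/mol above the minimum at the reactant end of the path, with N2-C4 at 1.85 Å (bond order 0.41), C7-C4 at 1.54 Å (0.92), C5-N2 at 1.60 Å (0.84).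

What do you look at next? The carbon-carbon link that holds the carboxyl group to the methylene carbon, and the old link of the nitrogen to C5. Go on along the path toward the product end and read the same three bonds again: at 74% of that stretch the energy is 50.2 kcal/mol, with N2-C4 at 1.48 Å (bond order 0.90), C7-C4 at 1.87 Å (0.47), C5-N2 at 2.50 Å (0.07).

Put the two sets of lengths and bond orders side by side yourself, bond by bond. Is there a sequence? For the new bond to nitrogen and the carbon-carbon bond the calculation says yes: along the path N2-C4 changes before C7-C4. The same question can be put for the two bonds that are given up, and here along the path C5-N2 changes before C7-C4.

Where is the top of the climb? In the calculation, the transition state lies at 67% of the stretch of the path in which the bonds change. Is that one hill or several? One: the path has a single stage.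

And how high is it? On the path you have just walked the molecule faces a barrier in electronic energy above the minimum at the reactant end of the path at B3LYP-D3(BJ)/def2-SVP in the gas phase that comes to 52.0 kcal/mol. Single-point energies on the same geometries yield a barrier in electronic energy above the minimum at the reactant end of the path at ωB97M-V/def2-TZVP//B3LYP-D3(BJ)/def2-SVP in the gas phase that comes to 55.6 kcal/mol.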